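How do I read this step from its structures, and how far does its barrier depend on the kind of calculation?

Let us take the groups on the reacting atoms as they are drawn, in `C[Si](C)(C)C/[N:9]=[C:7](\C)[O:5][C:8](C)=O>>C[Si](C)(C)C[N:9]([C:8](C)=O)[C:7](C)=[O:5]`. The step drawn here, read from left to right, is a Mumm rearrangement.

In the reactant, C7 carries a methyl group, a double bond to N9 and a single bond to O5. O5 links C7 to C8, and C8 belongs to an acetyl group: it carries a methyl group and a carbonyl oxygen of its own. N9 has one substituent besides C7, a methylene group joined to a silicon atom that holds three methyl groups, which together make the trimethylsilylmethyl group. N9 has no hydrogen on it. Four atoms form the reacting chain: N9 is joined to C7, C7 to O5, and O5 to C8. The two ends of that chain, N9 and C8, are the atoms that become bonded.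

At C8, one bond is exchanged for another: N9-C8 forms and O5-C8 breaks. The acetyl group thus passes from O5 to N9, and its methyl group and carbonyl oxygen stay as they are. Within the chain, C7-O5 rises to a double bond and C7-N9 drops to a single bond. In the product, N9 has three carbon neighbours, C7, C8 and the methylene carbon, and O5 is the carbonyl oxygen of a new acetyl group built on C7. Neither side carries a formal charge, and the trimethylsilylmethyl group has none of its own bonds changed.

Counted from the reactant at its lowest located minimum: electronic energies, gas phase, geometries from B3LYP-D3(BJ)/def2-SVP throughout. 19.0 kcal/mol at B3LYP-D3(BJ)/def2-SVP, 19.2 kcal/mol at B3LYP-D3(BJ)/def2-TZVP: this step's barrier moves by +0.2 kcal/mol between the two. Its class, 39 steps computed alike, has a median of 0.0 kcal/mol for that change, with eight of ten from -0.5 kcal/mol to +0.5 kcal/mol: this step lies inside that span. A small median move, 0.0 kcal/mol: on a next step of this class computed alike allow for 0.5 kcal/mol around the barrier at B3LYP-D3(BJ)/def2-SVP with the median added: so near the sum came to the barrier at B3LYP-D3(BJ)/def2-TZVP in eight of ten or more of these steps. For this step too the sum came within the allowance: 19.0 kcal/mol, 0.2 kcal/mol from its barrier at B3LYP-D3(BJ)/def2-TZVP.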